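Two bonds have to be made in `CC/[C:7](C)=[S+:1]/[O-:5].FC(F)(F)[C:8]#[CH:6]>>CC[C@@:7]1(C)[S:1][O:5][C:8](C(F)(F)F)=[CH:6]1`: C7-C6 forms and O5-C8 forms. C7-S1 drops to a single bond and C6-C8 drops to a double bond, and no bond breaks. C7 carries the ethyl and methyl groups, C8 carries the trifluoromethyl group, and S1 stays joined to both C7 and O5, so a ring of five atoms closes through S1, O5, C8, C6 and C7.

As drawn, from left to right, this step is a 1,3-dipolar cycloaddition of a sulfine (a thiocarbonyl oxide) to an alkyne.

At the saddle point the reacting atoms form a ring of five atoms. That saddle point and the minima on both sides were optimised at B3LYP-D3(BJ)/def2-SVP in gas phase, and every other level here is a single point on those structures. Two questions are open. How high is the barrier at the level of the optimisation? And what do other levels give for this same saddle point?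

Take the first question. For the energies, what follows is electronic energy at B3LYP-D3(BJ)/def2-SVP in the gas phase wherever nothing else is named, with each barrier counted from the separated molecules. The calculation gives a 12.1 kcal/mol barrier in electronic energy above the separated molecules at B3LYP-D3(BJ)/def2-SVP in the gas phase. For the whole step it has a -64.6 kcal/mol reaction energy in electronic energy between the separate, relaxed molecules of the two sides at B3LYP-D3(BJ)/def2-SVP in the gas phase.

What does B3LYP/def2-SVP give, with the basis set unchanged? The single point arrives at a 20.0 kcal/mol barrier in electronic energy above the separated molecules at B3LYP/def2-SVP//B3LYP-D3(BJ)/def2-SVP in the gas phase. Across the whole step it comes to a -57.3 kcal/mol reaction energy in electronic energy between the separate, relaxed molecules of the two sides at B3LYP/def2-SVP//B3LYP-D3(BJ)/def2-SVP in the gas phase. Set against the starting level, going from B3LYP-D3(BJ)/def2-SVP to B3LYP/def2-SVP//B3LYP-D3(BJ)/def2-SVP, in electronic energy in the gas phase, raises the barrier, counted from the separated molecules, by 8.0 kcal/mol.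

What comes of another basis set, at B3LYP/6-31G(d)? Here the calculation has a 19.9 kcal/mol barrier in electronic energy above the separated molecules at B3LYP/6-31G(d)//B3LYP-D3(BJ)/def2-SVP in the gas phase. The two sides of the step lie apart by a -55.7 kcal/mol reaction energy in electronic energy between the separate, relaxed molecules of the two sides at B3LYP/6-31G(d)//B3LYP-D3(BJ)/def2-SVP in the gas phase. As a shift, going from B3LYP-D3(BJ)/def2-SVP to B3LYP/6-31G(d)//B3LYP-D3(BJ)/def2-SVP, in electronic energy in the gas phase, raises the barrier, counted from the separated molecules, by 7.9 kcal/mol.

What of the optimisation's own method in a different basis set, B3LYP-D3(BJ)/def2-TZVP? The saddle point then stands at a 20.4 kcal/mol barrier in electronic energy above the separated molecules at B3LYP-D3(BJ)/def2-TZVP//B3LYP-D3(BJ)/def2-SVP in the gas phase. The step as a whole carries a -45.8 kcal/mol reaction energy in electronic energy between the separate, relaxed molecules of the two sides at B3LYP-D3(BJ)/def2-TZVP//B3LYP-D3(BJ)/def2-SVP in the gas phase. Against the starting level, going from B3LYP-D3(BJ)/def2-SVP to B3LYP-D3(BJ)/def2-TZVP//B3LYP-D3(BJ)/def2-SVP, in electronic energy in the gas phase, raises the barrier, counted from the separated molecules, by 8.3 kcal/mol.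

What comes of another functional, at M06-2X/def2-TZVP? The computed result is a 21.9 kcal/mol barrier in electronic energy above the separated molecules at M06-2X/def2-TZVP//B3LYP-D3(BJ)/def2-SVP in the gas phase. For the whole step there is a -52.8 kcal/mol reaction energy in electronic energy between the separate, relaxed molecules of the two sides at M06-2X/def2-TZVP//B3LYP-D3(BJ)/def2-SVP in the gas phase. Finally, going from B3LYP-D3(BJ)/def2-SVP to M06-2X/def2-TZVP//B3LYP-D3(BJ)/def2-SVP, in electronic energy in the gas phase, raises the barrier, counted from the separated molecules, by 9.8 kcal/mol.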